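`FC(c1c2n(c(c(n2)[C:3](=[O:9])[N:8]2[CH2:1][CH2:4][CH:2]([N:7]3C(=O)OCC3(C)C)[CH2:6][CH2:5]2)Cl)cc(c1)-c1cocc1)(F)F`

Beside the ring we are watching sit a pair of groups: on C2 hangs N7, the nitrogen of a dimethyl oxazolidinone, and on N8 sits the carbonyl carbon C3, which carries a fused imidazopyridine bearing chlorine, trifluoromethyl and a furan ring. We put the whole molecule on the board: `FC(c1c2n(c(c(n2)[C:3](=[O:9])[N:8]2[CH2:1][CH2:4][CH:2]([N:7]3C(=O)OCC3(C)C)[CH2:6][CH2:5]2)Cl)cc(c1)-c1cocc1)(F)F`.

The moving atoms run C6-C5-N8-C1-C4-C2, and the ring closes from C2 back to C6. N8 and C2 face each other across the ring, joined on one side through C1 and C4 and on the other through C5 and C6. What happens here is a piperidine ring passing out of its chair. The oxazolidinone closes on N7 through its own carbonyl carbon and through its dimethyl carbon, and O9 sits on C3, making N8-C3 an amide link. The coordinates and energies are those of OrbMol v2, a neural network potential. The drawing leaves us several questions. Which chair do we start in? Where does the ring go from it? How deep is the pucker at the top of the path? Does N8 stay flat along the way, and does the amide about N8-C3 stay flat too? How high is the top, and where does the end lie?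

The chair is the one in which N7 on C2 is equatorial. From the chair the ring goes over to a twist-boat. At the saddle point the ring's puckering amplitude comes to 0.61 Å; it is 0.57 Å in the chair and 0.77 Å in the twist-boat. The sum of the three bond angles at N8 goes from about 360° in the chair to 360° in the transition structure and to about 360° in the twist-boat. The departure from flat about N8-C3 measures about 5° in the transition structure.

Numbers mean gas-phase electronic energy, measured from the starting form. Our path passes over a saddle point 10.2 kcal/mol above the start. The path began from one initial conformer. The end lies 7.7 kcal/mol above the start. The potential approximates ωB97M-V/def2-TZVPD. From the twist-boat we read a return barrier of 2.5 kcal/mol. Other ways out of this chair, and the other chair, were not computed.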